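In `CC(C)(C)/[CH:7]=[O+:4]/[BH-:9](C)C>>CC(C)(C)[CH2:7][O:4][B:9](C)C`, H9-C7 forms and B9-H9 breaks. The step drawn here, read from left to right, is a hydride shift from boron to carbon in the Lewis adduct of a borane and a carbonyl compound.

What is the starting molecule? It is one species, `C[BH-:9](C)/[O+:4]=[CH:7]/C(C)(C)C`, in which O4 is bonded to both C7 and B9. O4 bears a positive formal charge and B9 a negative one, and the two charges cancel over the molecule as drawn.

What sits at the carbon end? C7 is the carbonyl carbon, joined to O4 by a double bond. Beyond O4 it bears one hydrogen atom, which is not the hydrogen that changes partner, and a tert-butyl group.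

What sits at boron? B9 has four bonds: one to O4, one to H9 and two to methyl groups. H9 is the hydrogen that changes partner. B9 and C7 are both neighbours of O4, so H9 passes from one neighbour of O4 to the other.

What becomes of the bonds at oxygen? C7-O4 drops to a single bond. B9-O4 is drawn as a single bond on both sides of the arrow.

What is new in the product? It is `C[B:9](C)[O:4][CH2:7]C(C)(C)C`, and its new bond is H9-C7. C7 now bears two hydrogen atoms, the tert-butyl group and O4. B9 now has three bonds, to O4 and to the two methyl groups, and neither O4 nor B9 carries a formal charge.

Counted from the reactant at its lowest located minimum: electronic energies, gas phase, geometries from B3LYP-D3(BJ)/def2-SVP throughout. Between B3LYP/def2-SVP and B3LYP-D3(BJ)/def2-SVP this step's barrier moves by -1.9 kcal/mol: from 14.6 kcal/mol to 12.7 kcal/mol. In its class, 151 steps computed alike, the same change comes to -1.0 kcal/mol in the median and to between -1.8 kcal/mol and -0.5 kcal/mol in eight of ten: this step lies under the lower end of that span. The barrier at B3LYP/def2-SVP with the class's median added came within 0.8 kcal/mol of the barrier at B3LYP-D3(BJ)/def2-SVP in eight of ten or more of these steps: allow for as much on a next step of the class. On this step itself 14.6 kcal/mol with the median added gives 13.6 kcal/mol, 0.9 kcal/mol from the 12.7 kcal/mol at B3LYP-D3(BJ)/def2-SVP: outside that allowance; without the median added the miss is 1.9 kcal/mol; this step is itself among the 151 steps counted.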